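Start with only what is drawn: `C(CCO)c1[c:4]([nH:9]c(=O)n(c1)[C@H]1C[C@H](O)[C@H](O1)CO)=[O:1].C[OH:2]>>OCCCc1[c:4]([OH:1])[n:9]c(n(c1)[C@H]1C[C@@H]([C@@H](CO)O1)O)=O.C[OH:2]`. The change drawn is a proton shift from a nitrogen to the oxygen of the carbonyl group beside it, with methanol carrying the proton.

What can be read off with certainty? The substrate is built on a six-membered ring with two nitrogens and two carbonyl groups, and it carries a sugar ring and a three-carbon alcohol chain. In the substrate H9 sits on N9. N9 is joined to C4, and C4 carries O1 as a carbonyl oxygen. In the methanol H2 sits on O2. On the right of the arrow the former H2 sits on O1 and the former H9 sits on O2. So O1-H2 forms, H9-O2 forms, N9-H9 breaks and H2-O2 breaks. The drawing gives no energy and no distance. The open questions are the height of the barrier and the distances around H2 at the saddle.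

The forecaster had the drawings, the bonds that change, the method and the questions, but no number. The forecaster pictured both protons moving in one concerted event through a cycle of N9, H9, O2, H2, O1 and C4. The forecaster reasoned that this cycle should cost less than the tight transfer available without a relay. The forecaster argued that the transfer in the gas phase should be asynchronous. It expected the carbonyl oxygen to attract H2 strongly, and it reasoned that H2 should lie close to O1 at the saddle. The forecaster concluded that O1-H2 should be stretched but close to formed, and it expected H2-O2 to be clearly elongated. For the barrier, the forecaster reasoned from an electronic value for relayed transfers of this kind. It expected the loss of zero-point energy in the two stretching modes to bring that value down. It judged the entropy penalty to be small, since the two partners should be bound to each other in the reference.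

Energies need their terms: the zero is the complex of both partners, in gas-phase free energy (1 atm, 298 K, low modes after Grimme). Both energies and geometries rest on OrbMol v2 (a neural network potential). The potential imitates ωB97M-V/def2-TZVPD. Each electronic energy carries a correction from a small network trained on similar steps at the potential's target DFT level.

What does the whole step cost? The step comes with an 8.4 kcal/mol reaction energy, from one end of the path to the other, where the products remain together as one complex. And how high is the saddle point itself? The computation yields a barrier of 13.9 kcal/mol. The blind guess of 17.0 kcal/mol for the barrier lies 3.1 kcal/mol over the calculated value. The start is one located arrangement of the partners, in one conformer, which need not be the lowest.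

Next, H9: how far does it stand from N9 and from O2? The computed geometries have N9-H9 of length 1.02 Å at the reactant end and an N9-H9 distance of 1.39 Å at the saddle. On the O2 side the optimised structures have H9-O2 of length 1.13 Å at the saddle and an H9-O2 distance of 0.98 Å in the path's last minimum.

What do the bonds look like? The bond orders are Wiberg values, taken from GFN2-xTB. Around C4 the structure has C4-N9 with a bond order of 1.31 in the transition state and O1-C4 with a bond order of 1.40. For H9 the same measure gives N9-H9 with a bond order of 0.30 and H9-O2 with a bond order of 0.56. For H2 it gives O1-H2 with a bond order of 0.32 and H2-O2 with a bond order of 0.51.

Now the distance between O1 and H2. The geometries give O1-H2 measuring 1.00 Å at the product end of the path and an O1-H2 distance of 1.30 Å at the transition state. The guess of 1.14 Å for O1-H2 is 0.16 Å shorter than the calculated value. Set against the bond to H9, O1-H2 in the transition state, 1.30 Å, is longer than H9-O2, 1.13 Å.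

That leaves H2-O2. The structures show H2-O2 measuring 0.97 Å at the path's start and an H2-O2 distance of 1.14 Å in the transition state. The forecast of 1.29 Å for H2-O2 is 0.15 Å longer than the calculated value. The thermal terms were taken from the uncorrected potential.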